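`CO[C:3]1=[N:2][C@H:8](c2ccccc2)[CH2:4]1>>CO[C:3](/[N:2]=[CH:8]\c1ccccc1)=[CH2:4]`

`CO[C:3]1=[N:2][C@@H:8](c2ccncc2)[CH2:4]1>>CO[C:3](/[N:2]=[CH:8]\c1ccncc1)=[CH2:4]`

The two reactions shown share their class: either one, taken from left to right as drawn, is a four-electron ring opening of a 1-azetine.

One swap separates the two: where the phenyl member has a phenyl ring on C8, the 4-pyridyl member has a 4-pyridyl ring. Left-hand side, for both members: a four-membered ring of C3, N2, C8 and C4. A methoxy group sits on C3, a double bond joins C3 and N2, C4 is a ring methylene, and C8 carries one hydrogen beside the varied group. Right-hand side, for both members: an open chain that runs from C4, now a methylene end, through C3 and N2 to C8. Bond changes, the same in both members: C4-C8 breaks, and that opens the ring. C4-C3 rises to a double bond. N2-C8 rises to a double bond. C3-N2 drops to a single bond. The varied group stands directly on C8 on both sides, so it sits on an atom whose bonds change. On the left, C8 is one end of the bond that breaks; on the right, it is the end of the chain, double-bonded to N2. The nitrogen of the 4-pyridyl ring lies further off, across that ring from the carbon attached to C8.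

Two reaction energies within 1.0 kcal/mol of each other are too close to call; otherwise the more negative one is named as the lower; right-hand side less left-hand side, taken between the reactant and the product, each at its lowest located minimum: that is either member's reaction energy; the same structures, optimised at B3LYP-D3(BJ)/def2-SVP, are used for both kinds of energy, and the harmonic frequencies come from that level; the four reaction energies are computed at B3LYP-D3(BJ)/def2-SVP for the gas phase; a molecule's zero-point-corrected energy takes in, beside the electronic energy, the energy that its harmonic vibrations keep at absolute zero.

Taken in electronic energy, the reaction energy is 2.2 kcal/mol in the phenyl member's case and 3.6 kcal/mol in the 4-pyridyl member's, so that the phenyl member lies 1.4 kcal/mol lower.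

In the zero-point-corrected energy the reaction energy of the phenyl member is 1.3 kcal/mol and that of the 4-pyridyl member 2.5 kcal/mol; the two differ by 1.2 kcal/mol, with the phenyl member the lower.

The 4-pyridyl member's reaction energy less the phenyl member's equals the energy of an exchange on paper, in which the 4-pyridyl member's reaction runs forwards and the phenyl member's backwards.

On going from electronic energy to the zero-point-corrected energy the reaction energy of the phenyl member shifts by -0.9 kcal/mol, the one of the 4-pyridyl member by -1.1 kcal/mol; the difference reads +1.4 kcal/mol in electronic energy and +1.2 kcal/mol in the zero-point-corrected energy and so changes by 0.2 kcal/mol.

For this class the count runs over 313 pairs, which draw on 264 reactions: one reaction energy shifts by 0.9 kcal/mol and a pair's difference by 0.2 kcal/mol (median sizes); in eight pairs out of ten the difference changes by 0.3 kcal/mol at most; for the 232 pairs that can be ranked in electronic energy, the ranking in the zero-point-corrected energy is the same in 228, reversed in none and too close to call in 4; that count includes this pair.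

In the case of one more pair from this class, carry the difference in electronic energy over unchanged; eight times out of ten the difference in the zero-point-corrected energy lies within 0.3 kcal/mol of that; in 228 of the 232 ranked pairs the lower member stays the same; the 0.2 kcal/mol of a difference compares with 0.9 kcal/mol for a reaction energy on its own: at least double; whether the harmonic treatment is right in itself, these counts do not say.

Held against that rule, this pair's difference changes by 0.2 kcal/mol, within the rule's 0.3 kcal/mol; in electronic energy as in the zero-point-corrected energy, the lower reaction energy belongs to the phenyl member.

How often such an estimate holds was counted on some computed cases of the class; for further cases it may hold less often.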